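`CC(C)/[CH:5]=[S+:2]/[O-:4].C[C:7]#[CH:6]>>CC(C)[C@@H:5]1[S:2][O:4][CH:6]=[C:7]1C`

`CC(C)/[CH:5]=[S+:2]/[O-:4].c1coc([C:7]#[CH:6])c1>>CC(C)[C@@H:5]1[S:2][O:4][CH:6]=[C:7]1c1ccco1`

Read from left to right, both reactions drawn here are of one class: each is a 1,3-dipolar cycloaddition of a sulfine (a thiocarbonyl oxide) to an alkyne.

The sulfine is common to both reactions: an isopropyl group stands on C5, C5 is doubly bonded to S2, and O4 is singly bonded to S2, with a formal positive charge on S2 and a formal negative charge on O4. Its partner in each case is a terminal alkyne, with a hydrogen on C6 and a triple bond C7-C6. In both the methyl member and the 2-furyl member, two bonds form, C5-C7 and O4-C6, and each joins an end of the sulfine to an end of the alkyne. No bond between the labelled atoms is lost: C5-S2 drops to a single bond, and C7-C6 becomes a double bond. The one group that is changed stands on C7, an atom that gains a bond: a methyl group in the methyl member, and in the 2-furyl member a furan ring attached through the carbon beside its ring oxygen. Each product is a five-membered ring of C5, S2, O4, C6 and C7, with the double bond between C6 and C7, the isopropyl group on C5, and the methyl or 2-furyl group on C7.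

For either member a barrier is the height above the separated molecules; two barriers that lie 1.0 kcal/mol or less apart count as too close to call; the barriers are told in electronic energy, all of them at B3LYP-D3(BJ)/def2-SVP; the energies in both media rest on the geometries optimised in the gas phase.

In the gas phase the calculation gives 13.8 kcal/mol for the methyl member and 10.1 kcal/mol for the 2-furyl member; the gap is 3.7 kcal/mol, and the lower barrier is the 2-furyl member's.

In a conductor-like polarizable continuum model of acetonitrile, the methyl member has a barrier of 16.5 kcal/mol and the 2-furyl member one of 14.0 kcal/mol; the 2-furyl member's is the lower by 2.5 kcal/mol.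

From the gas phase to the conductor-like model of acetonitrile the methyl member's barrier moves by +2.7 kcal/mol and the 2-furyl member's by +3.9 kcal/mol; taken as the 2-furyl member's barrier less the methyl member's, the gap is -3.7 kcal/mol in the gas phase and -2.5 kcal/mol in the conductor-like model of acetonitrile, a move of 1.2 kcal/mol.

For the 562 pairs counted in this class, which 457 reactions make up, barriers move by 3.0 kcal/mol in the median, gaps by 0.4 kcal/mol, each taken without its sign; in eight of ten pairs the gap moves by 1.0 kcal/mol at most; where the gap is called in the gas phase, in 276 pairs, the order holds in the conductor-like model of acetonitrile in 221, turns in 1 and is too close to call in 54; this pair is among those counted.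

As for a further pair of this class, the gap in the conductor-like model of acetonitrile is usually found within 1.0 kcal/mol of the gap in the gas phase; the barriers themselves move at least twice as far: 3.0 kcal/mol in the median against 0.4 kcal/mol; these numbers leave aside how near the continuum model comes to the truth.

This pair's gap moves by 1.2 kcal/mol, beyond the 1.0 kcal/mol that eight of ten keep; the order of the two holds, with the 2-furyl member the lower in the gas phase as in the conductor-like model of acetonitrile.

How often such an estimate holds was counted on some computed cases of the class; for further cases it may hold less often.

The def2-SVP basis is too small for the bonds of oxidised sulfur. With the geometries unchanged, a better level, ωB97M-V/def2-TZVP, gives gas-phase barriers of 24.5 kcal/mol for the methyl member and 21.6 kcal/mol for the 2-furyl member.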